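The bonds at stake can be read from the drawn reaction, `c1csc([C:8]#[CH:2])c1.C[S:3][OH:1]>>C[S@@:3](/[CH:2]=[CH:8]/c1cccs1)=[O:1]`: C8-H1 and C2-S3 form, and O1-H1 breaks. C8 carries the thiophene ring, C2 is the terminal alkyne carbon with its own hydrogen, and S3 holds the methyl group and the oxygen O1. H1 starts on O1 and ends on C8, and S3 ends bonded to C2. C8-C2 is drawn as a triple bond on the left and as a double bond on the right, and S3-O1 goes from a single to a double bond. As drawn, from left to right, this step is a syn addition of a sulfenic acid to an alkyne over five centres, giving the vinyl sulfoxide. Two molecules go in and one comes out. How high is the barrier of this step? Which kind of energy does the number belong to, and from which zero is it counted?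

Here the level is ωB97M-V/def2-TZVP//B3LYP-D3(BJ)/def2-SVP in the gas phase, energies are told in electronic energy and a barrier is measured from the separated molecules, save where something else is named. The calculation assigns the step a 12.8 kcal/mol barrier at ωB97M-V/def2-TZVP//B3LYP-D3(BJ)/def2-SVP in the gas phase, in electronic energy, above the separated molecules. What happens to this number as vibrations enter the energy? With zero-point energy the step has an 11.9 kcal/mol barrier at ωB97M-V/def2-TZVP//B3LYP-D3(BJ)/def2-SVP in the gas phase, in electronic energy with zero-point energy, above the separated molecules. Enthalpy brings an 11.3 kcal/mol barrier at ωB97M-V/def2-TZVP//B3LYP-D3(BJ)/def2-SVP in the gas phase, in enthalpy, above the separated molecules. Free energy brings a 24.0 kcal/mol barrier at ωB97M-V/def2-TZVP//B3LYP-D3(BJ)/def2-SVP in the gas phase, in free energy (harmonic, 1 atm), above the separated molecules. Soft vibrations can be treated another way. The treatment of low modes after Grimme places the entropy of each vibration between that of a harmonic oscillator and that of a free rotor, the closer to the rotor the softer the vibration, and it keeps zero-point energy and enthalpy harmonic. That treatment assigns the step a 24.8 kcal/mol barrier at ωB97M-V/def2-TZVP//B3LYP-D3(BJ)/def2-SVP in the gas phase, in free energy (low modes after Grimme, 1 atm), above the separated molecules. The standard state is the last item in this series. The change of standard state gives a 22.1 kcal/mol barrier at ωB97M-V/def2-TZVP//B3LYP-D3(BJ)/def2-SVP in the gas phase, in free energy (harmonic, 1 M), above the separated molecules. Applied to the other treatment, the same change gives a 22.9 kcal/mol barrier at ωB97M-V/def2-TZVP//B3LYP-D3(BJ)/def2-SVP in the gas phase, in free energy (low modes after Grimme, 1 M), above the separated molecules.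

Every count so far begins at the separated molecules. Where else can a count begin? The two partners form a complex, and that minimum is a second zero. From that zero the step has a 19.1 kcal/mol barrier at ωB97M-V/def2-TZVP//B3LYP-D3(BJ)/def2-SVP in the gas phase, in electronic energy, above the complex of the two partners. In free energy it has a 19.0 kcal/mol barrier at ωB97M-V/def2-TZVP//B3LYP-D3(BJ)/def2-SVP in the gas phase, in free energy (harmonic, 1 atm), above the complex of the two partners. With the low-mode treatment it has an 18.4 kcal/mol barrier at ωB97M-V/def2-TZVP//B3LYP-D3(BJ)/def2-SVP in the gas phase, in free energy (low modes after Grimme, 1 atm), above the complex of the two partners. Counted from the complex of the two partners the barrier in electronic energy at B3LYP-D3(BJ)/def2-SVP in the gas phase is 9.8 kcal/mol higher than counted from the separated molecules. The depth of the complex is no sharp number here: in a double-zeta basis close partners borrow each other's basis functions, and that lowers both the complex and the transition state by a few kcal/mol against the separated molecules.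

Where does the step lead once the saddle point is passed? The step has a -26.0 kcal/mol reaction energy at ωB97M-V/def2-TZVP//B3LYP-D3(BJ)/def2-SVP in the gas phase, in electronic energy, between the minima at the two ends of the path. The step also has a -17.7 kcal/mol reaction energy at B3LYP-D3(BJ)/def2-SVP in the gas phase, in electronic energy, between the minima at the two ends of the path.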